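The structures already say which groups stand at the reacting atoms: `O=[C:4]=[C:2](F)F.FC(F)(F)[C:7]#[C:6]C1OCCO1>>O=[C:4]1[C:2](F)(F)[C:6](C2OCCO2)=[C:7]1C(F)(F)F`. In the ketene, C2 bears two fluorine atoms and C4 bears the oxygen, and C2 and C4 are joined by a double bond. In the alkyne, C7 carries the trifluoromethyl group, and C6 carries a ring with two oxygen atoms, attached through the ring carbon that lies between those oxygens. Reading across the arrow, C2-C6 forms and C4-C7 forms, and these two new bonds close a ring of C2, C4, C7 and C6. C2-C4 drops to a single bond. C7-C6 is drawn triple on the left and double on the right. In the product, the carbon with the two fluorine atoms stands next to the carbonyl carbon C4 and next to C6, and the carbon with the trifluoromethyl group stands on the other side of C4.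

The step drawn here, read from left to right, is a [2+2] cycloaddition of a ketene with an alkyne to a cyclobutenone.

What the drawing leaves open is the energy. How high is the saddle point of this step, what reaction energy goes with it, and how far do these numbers differ from one level to the next? The saddle point and the minima on both sides were optimised at B3LYP-D3(BJ)/def2-SVP, and every other level in this discussion is a single point on those geometries. Throughout, unless the sentence names something else, read every energy as electronic energy at B3LYP-D3(BJ)/def2-SVP in the gas phase and every barrier as measured from the separated molecules.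

The calculation gives a 2.6 kcal/mol barrier at B3LYP-D3(BJ)/def2-SVP in the gas phase, in electronic energy, above the separated molecules. The step as a whole comes with a reaction energy of -77.3 kcal/mol at B3LYP-D3(BJ)/def2-SVP in the gas phase, in electronic energy, between the separate, relaxed molecules of the two sides.

What barrier comes out at PBE0-D3(BJ)/def2-TZVP? On those geometries the answer is a 4.5 kcal/mol barrier at PBE0-D3(BJ)/def2-TZVP//B3LYP-D3(BJ)/def2-SVP in the gas phase, in electronic energy, above the separated molecules. For the whole step there is a reaction energy of -78.7 kcal/mol at PBE0-D3(BJ)/def2-TZVP//B3LYP-D3(BJ)/def2-SVP in the gas phase, in electronic energy, between the separate, relaxed molecules of the two sides. Going from B3LYP-D3(BJ)/def2-SVP to PBE0-D3(BJ)/def2-TZVP//B3LYP-D3(BJ)/def2-SVP, in electronic energy in the gas phase, raises the barrier, counted from the separated molecules, by 1.9 kcal/mol.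

The two remaining levels share one functional and differ in basis set. What barrier comes out at ωB97X-D/6-311+G(d,p)? On the same geometries the answer is an 8.8 kcal/mol barrier at ωB97X-D/6-311+G(d,p)//B3LYP-D3(BJ)/def2-SVP in the gas phase, in electronic energy, above the separated molecules. Beside it stands a reaction energy of -77.2 kcal/mol at ωB97X-D/6-311+G(d,p)//B3LYP-D3(BJ)/def2-SVP in the gas phase, in electronic energy, between the separate, relaxed molecules of the two sides. Going from B3LYP-D3(BJ)/def2-SVP to ωB97X-D/6-311+G(d,p)//B3LYP-D3(BJ)/def2-SVP, in electronic energy in the gas phase, raises the barrier, counted from the separated molecules, by 6.2 kcal/mol.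

And at ωB97X-D/def2-TZVP? The computed value is a 10.0 kcal/mol barrier at ωB97X-D/def2-TZVP//B3LYP-D3(BJ)/def2-SVP in the gas phase, in electronic energy, above the separated molecules. For the whole step there is a reaction energy of -74.7 kcal/mol at ωB97X-D/def2-TZVP//B3LYP-D3(BJ)/def2-SVP in the gas phase, in electronic energy, between the separate, relaxed molecules of the two sides. Going from B3LYP-D3(BJ)/def2-SVP to ωB97X-D/def2-TZVP//B3LYP-D3(BJ)/def2-SVP, in electronic energy in the gas phase, raises the barrier, counted from the separated molecules, by 7.4 kcal/mol.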